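`C#C[C@@H:3]1[CH:8]=[CH:5][CH2:2]1`

Read from the structures, an ethynyl group stands directly on C3, one of the four reacting carbons, in the reaction `C#C[C@@H:3]1[CH:8]=[CH:5][CH2:2]1>>C#C/[CH:3]=[CH:8]/[CH:5]=[CH2:2]`. As drawn, from left to right, this step is an electrocyclic ring opening of a cyclobutene. The reactant, `C#C[C@@H:3]1[CH:8]=[CH:5][CH2:2]1`, has a four-membered ring of carbons: C3, C8, C5 and C2 in sequence around the ring, with C2 bonded back to C3. C3 is a saturated ring carbon bearing one hydrogen and the ethynyl group, and it is the one stereocentre of the molecule. C8 and C5 are the two alkene carbons of the ring, each bearing one hydrogen. C2 is a methylene carbon with two hydrogens and no other substituent. The ethynyl group is thus the one substituent on the ring, and it is attached to an end of the bond that breaks. Its triple bond stands in both structures and is absent from the bonds that change. The C3-C2 bond breaks, and no new bond forms between separate atoms, so the ring opens. C3-C8 rises to a double bond, C5-C2 rises to a double bond, and C8-C5 drops to a single bond. Reactant and product are isomers: no atom enters or leaves. The product, `C#C/[CH:3]=[CH:8]/[CH:5]=[CH2:2]`, is an open chain with two new double bonds joined through C8-C5. The new C3-C8 double bond is drawn trans, with the ethynyl group on C3 and C5 on C8 on opposite sides, and C2 is now a methylene end of the chain. On geometries from B3LYP-D3(BJ)/def2-SVP throughout: electronic energies in the gas phase, with barriers from the reactant at its lowest located minimum. At B3LYP/def2-SVP this step's barrier is 28.6 kcal/mol, at B3LYP-D3(BJ)/def2-SVP 28.4 kcal/mol: a move by -0.2 kcal/mol. The class's own record, 208 steps computed alike: a median move of -0.7 kcal/mol, eight of ten from -1.0 kcal/mol to +0.1 kcal/mol: this step lies inside that span. A next step of this class computed alike: its barrier at B3LYP/def2-SVP plus the class's median, give or take 0.8 kcal/mol, is what to expect at B3LYP-D3(BJ)/def2-SVP: it held in eight of ten or more of these steps. For this step the sum is 27.9 kcal/mol and the barrier at B3LYP-D3(BJ)/def2-SVP 28.4 kcal/mol: 0.5 kcal/mol apart, within the allowance.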